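Start with what you can read off the drawing: `COc1ccc([C:4]#[N+:2][O-:1])cc1.CO[C:7]#[CH:9]>>COc1ccc(-[c:4]2[n:2][o:1][cH:9][c:7]2OC)cc1`. On the left stands `COc1ccc([C:4]#[N+:2][O-:1])cc1`. Its carbon C4 carries a benzene ring with a methoxy group in the para position, and C4 is joined by a triple bond to N2. N2 is bonded in turn to O1, the end atom of the chain, and the drawing gives N2 a formal plus charge and O1 a formal minus charge. You therefore have three atoms in a row, C4, N2 and O1, with the aryl group on C4 and the negative charge on O1.

The other partner is `[CH:9]#[C:7]OC`. Its triple bond runs between C7 and C9. C7 carries a methoxy group through its oxygen, and C9 carries a single hydrogen.

Now read the right-hand side. Two bonds form, C4-C7 and O1-C9. The aryl group stays on C4, the methoxy group stays on C7 and the hydrogen stays on C9, so in the drawn product the carbon with the methoxy group sits next to the carbon with the aryl group. The new ring in the product has five members, with one nitrogen and one oxygen side by side, and the formal charges of the left-hand side are gone.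

The step drawn here, read from left to right, is a 1,3-dipolar cycloaddition of a nitrile oxide to an alkyne.

You need two conventions for what comes next. Here the level is B3LYP-D3(BJ)/def2-SVP in the gas phase, energies are told in electronic energy and a barrier is measured from the complex of the two partners, save where something else is named. By bond order is meant the Wiberg bond order in the IAO basis, by charge the IAO charge.

Now walk the path from the reactant end. Where does the transition state lie? The transition state comes at 24% of the stretch of the path in which the bonds change.

Put your eye on the two bonds being made, C4-C7 and O1-C9. In the calculation, the point at 24% of the stretch of the path in which the bonds change has an electronic energy at B3LYP-D3(BJ)/def2-SVP in the gas phase of 17.5 kcal/mol above the complex of the two partners, with 2.22 Å for C4-C7 (bond order 0.25), 2.33 Å for O1-C9 (0.21).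

How high is the barrier? The calculation gives a 17.5 kcal/mol barrier above the complex of the two partners, in electronic energy at B3LYP-D3(BJ)/def2-SVP in the gas phase. Beside it stands a 20.4 kcal/mol barrier above the complex of the two partners, in electronic energy at ωB97M-V/def2-TZVP//B3LYP-D3(BJ)/def2-SVP in the gas phase.

Is this transition state early or late? Early or late is judged here by the bond orders: on average the two forming bonds have come 20% of their way at the transition state (early under 40%, late over 60%), which makes it early; the place on the way, in per cent of the stretch, is a second measure. The path has a single stage.

Now look again at C4-C7 and O1-C9: the point at 97% of the stretch of the path in which the bonds change has an electronic energy at B3LYP-D3(BJ)/def2-SVP in the gas phase of 62.6 kcal/mol below the complex of the two partners, with 1.50 Å for C4-C7 (bond order 1.11), 1.47 Å for O1-C9 (1.03).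

At 97% of that stretch the path is not yet at its end: the energy there lies 15.5 kcal/mol above the minimum at the product end of the path. The step has a reaction energy that comes to -78.1 kcal/mol between the minima at the two ends of the path, in electronic energy at B3LYP-D3(BJ)/def2-SVP in the gas phase.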